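`c1ccc(C[C@H:6]2[CH:9]=[CH:3][CH2:5]2)cc1>>c1ccc(C/[CH:6]=[CH:9]/[CH:3]=[CH2:5])cc1`

`FC(F)(F)c1ccc([C@@H:6]2[CH:9]=[CH:3][CH2:5]2)cc1>>FC(F)(F)c1ccc(/[CH:6]=[CH:9]/[CH:3]=[CH2:5])cc1`

As drawn, from left to right, either reaction is an electrocyclic ring opening of a cyclobutene.

The two reactants differ at a single position: the group on C6. Each molecule is a cyclobutene, a four-membered carbon ring of C6, C9, C3 and C5, with a double bond between C9 and C3 and a methylene unit at C5. C6 carries one hydrogen and the varied group. In the benzyl member, that group is a phenyl ring joined to C6 through a methylene carbon. In the 4-(trifluoromethyl)phenyl member, a benzene ring is bonded directly to C6, and the trifluoromethyl group stands on the ring carbon opposite the point of attachment. In both members, the varied group sits on a reacting atom, one that loses a bond. The bond drawn as breaking is C6-C5, and this opens the ring; no new sigma bond forms. In the same step, C9-C3 drops to a single bond, while C6-C9 and C3-C5 each rise to a double bond. Each product is an open-chain diene ending in the methylene at C5, with the varied group still on C6 and the C6-C9 double bond drawn trans.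

The zero of both barriers is the reactant at its lowest located minimum; the energies at both levels rest on the geometries optimised at B3LYP-D3(BJ)/def2-SVP; electronic energy and the gas phase apply to every barrier here; gaps of 1.0 kcal/mol or less are left uncalled.

At B3LYP/def2-SVP one finds a barrier of 34.4 kcal/mol for the benzyl member and of 27.6 kcal/mol for the 4-(trifluoromethyl)phenyl member; between the two lies a gap of 6.8 kcal/mol, the 4-(trifluoromethyl)phenyl member being the lower.

At B3LYP-D3(BJ)/def2-SVP the barrier is 33.4 kcal/mol for the benzyl member and 27.7 kcal/mol for the 4-(trifluoromethyl)phenyl member: the 4-(trifluoromethyl)phenyl member has the lower barrier, by 5.7 kcal/mol.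

Between B3LYP/def2-SVP and B3LYP-D3(BJ)/def2-SVP the two barriers move by -1.0 kcal/mol (the benzyl member) and +0.1 kcal/mol (the 4-(trifluoromethyl)phenyl member); the gap between the two, counted as the 4-(trifluoromethyl)phenyl member's barrier less the benzyl member's, changes from -6.8 kcal/mol to -5.7 kcal/mol, by 1.1 kcal/mol.

Over 177 counted pairs, made of 120 reactions of this class, barriers move by 0.7 kcal/mol in the median, gaps by 0.1 kcal/mol, each taken without its sign; in eight of ten pairs the gap moves by 0.8 kcal/mol at most; counted over the 113 pairs whose gap is called at B3LYP/def2-SVP: the same order at B3LYP-D3(BJ)/def2-SVP in 107, the other order in none, too close to call in 6; this pair is among those counted.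

With a further pair of the class in view, the gap at B3LYP-D3(BJ)/def2-SVP is usually found within 0.8 kcal/mol of the gap at B3LYP/def2-SVP; a single barrier is another matter: its median move, 0.7 kcal/mol, is at least twice the gap's, 0.1 kcal/mol; these numbers leave aside how near either level comes to the truth.

Here the gap moves by 1.1 kcal/mol, which is beyond the allowance of 0.8 kcal/mol; the pair's order holds: the 4-(trifluoromethyl)phenyl member has the lower barrier at B3LYP/def2-SVP and at B3LYP-D3(BJ)/def2-SVP.

How often such an estimate holds was counted on some computed cases of the class; for further cases it may hold less often.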